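Two bonds are at stake in `C[N@+:9](c1ccccc1F)([CH2:4][C:6]#[CH:8])[O-:7]>>C[N:9](c1ccccc1F)[O:7][CH:8]=[C:6]=[CH2:4]`: C8-O7 forms and C4-N9 breaks. On the left, N9 carries a formal positive charge and O7 a formal negative one; N9 also bears a methyl group, a fluorinated benzene ring and the three-carbon chain through C4. In that chain C8 and C6 are joined by a triple bond, and C6 and C4 by a single bond. On the right both formal charges are gone, N9 and O7 are still joined, and O7 holds the chain at its other end, C8. C6-C4 rises to a double bond, and C8-C6 is drawn as a double bond, which leaves C6 with a double bond on each side. The step drawn here, read from left to right, is a [2,3] shift of propargylamine N-oxides to O-allenyl hydroxylamines.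

The saddle point and the minima on both sides were optimised at B3LYP-D3(BJ)/def2-SVP in the gas phase, and every other level in this discussion is a single point on those structures. How high is the barrier to this exchange of bonds, what is the reaction energy, and how far do these numbers differ from level to level? Energies are given in electronic energy at B3LYP-D3(BJ)/def2-SVP in the gas phase and a barrier is counted from the reactant at its lowest located minimum, unless something else is named. At the level of the optimisation, the calculation gives a barrier of 11.7 kcal/mol at B3LYP-D3(BJ)/def2-SVP in the gas phase, in electronic energy, above the reactant at its lowest located minimum. The two ends of the step are separated by a reaction energy of -25.5 kcal/mol at B3LYP-D3(BJ)/def2-SVP in the gas phase, in electronic energy, between the reactant and the product, each at its lowest located minimum.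

The single points open with the dispersion term left out, and that calculation gives a barrier of 11.5 kcal/mol at B3LYP/def2-SVP//B3LYP-D3(BJ)/def2-SVP in the gas phase, in electronic energy, above the reactant at its lowest located minimum. Beside this barrier stands a reaction energy of -28.5 kcal/mol at B3LYP/def2-SVP//B3LYP-D3(BJ)/def2-SVP in the gas phase, in electronic energy, between the reactant and the product, each at its lowest located minimum. At B3LYP-D3(BJ)/def2-SVP, in electronic energy, the D3(BJ) dispersion term moves the barrier, counted from the reactant at its lowest located minimum, by 0.2 kcal/mol: the two values count as about the same.

The two remaining levels share one functional and differ in basis set, and what they offer concerns this one saddle point alone. The first of the pair yields a barrier of 20.9 kcal/mol at M06-2X/6-31G(d)//B3LYP-D3(BJ)/def2-SVP in the gas phase, in electronic energy, above the reactant at its lowest located minimum. For the whole step it has a reaction energy of -21.6 kcal/mol at M06-2X/6-31G(d)//B3LYP-D3(BJ)/def2-SVP in the gas phase, in electronic energy, between the reactant and the product, each at its lowest located minimum. In electronic energy in the gas phase, the change from B3LYP-D3(BJ)/def2-SVP to M06-2X/6-31G(d)//B3LYP-D3(BJ)/def2-SVP raises the barrier, counted from the reactant at its lowest located minimum, by 9.2 kcal/mol. The second of the pair yields a barrier of 22.5 kcal/mol at M06-2X/6-311+G(d,p)//B3LYP-D3(BJ)/def2-SVP in the gas phase, in electronic energy, above the reactant at its lowest located minimum. For the whole step it has a reaction energy of -17.4 kcal/mol at M06-2X/6-311+G(d,p)//B3LYP-D3(BJ)/def2-SVP in the gas phase, in electronic energy, between the reactant and the product, each at its lowest located minimum. In electronic energy in the gas phase, the change from B3LYP-D3(BJ)/def2-SVP to M06-2X/6-311+G(d,p)//B3LYP-D3(BJ)/def2-SVP raises the barrier, counted from the reactant at its lowest located minimum, by 10.8 kcal/mol.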